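The groups on the reacting atoms can be read straight from the drawing of `COC(=O)[N:6]=[N+:3]=[N-:2].C[C:8]#[C:5]C(F)F>>COC(=O)[n:6]1[n:3][n:2][c:8](C)[c:5]1C(F)F`. The step drawn here, read from left to right, is a 1,3-dipolar cycloaddition of an azide to an alkyne. In the azide, the chain runs N6, N3, N2: N6 carries the ester group, N3 bears the formal positive charge, and N2, at the open end, bears the formal negative charge and carries no group at all. In the alkyne, C8 carries a methyl group and C5 a difluoromethyl group, and a triple bond joins C8 to C5. Each carbon of that triple bond thus has one group of its own, and the two groups are different. Two bonds form in the drawing: N6-C5 closes one side of the new ring and N2-C8 closes the other. Both are drawn between the two partners, one at each end of the azide chain. N6-C5 links the nitrogen with the ester group to the carbon with the difluoromethyl group, so these two groups end up on adjacent ring atoms. N2-C8 links the open end of the azide to the carbon with the methyl group. N3 stays between N6 and N2, and C5 stays bonded to C8. The drawn product has a five-membered ring of three nitrogen atoms and two carbon atoms. All atoms of both partners appear in it.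

The path of this step can now be followed from the reactant end. Energies are given in electronic energy at B3LYP-D3(BJ)/def2-SVP in the gas phase, unless something else is named, and a barrier is counted from the complex of the two partners. By bond order is meant the Wiberg bond order in the IAO basis. How far apart are N6 and C5, and N2 and C8, near the start of the stretch in which the bonds change? In the calculation, the point at 4% of the stretch of the path in which the bonds change has an electronic energy at B3LYP-D3(BJ)/def2-SVP in the gas phase of 15.5 kcal/mol above the complex of the two partners, with 2.43 Å for N6-C5 (bond order 0.08), 2.52 Å for N2-C8 (0.08). How high is the barrier for the step? The computed step has a 21.5 kcal/mol barrier at B3LYP-D3(BJ)/def2-SVP in the gas phase, in electronic energy, above the complex of the two partners. Beside it stands a 25.4 kcal/mol barrier at ωB97M-V/def2-TZVP//B3LYP-D3(BJ)/def2-SVP in the gas phase, in electronic energy, above the complex of the two partners. Along the path the bonds change in one stage. How far have the bond changes come at the transition state? Judged by how far the bond changes have come at the transition state, 23% on average (under 40% early, over 60% late), the transition state is early; the per cent of the stretch says where it lies on the way, which is another measure. Where on the path does the transition state lie? 32% of the stretch of the path in which the bonds change lies before the transition state. The atoms to look at next are N6, C5, N2 and C8. Along the computed path, the point at 32% of the stretch of the path in which the bonds change has an electronic energy at B3LYP-D3(BJ)/def2-SVP in the gas phase of 21.5 kcal/mol above the complex of the two partners, with 2.20 Å for N6-C5 (bond order 0.26), 2.13 Å for N2-C8 (0.31). From the point at 32% of that stretch the energy has 78.8 kcal/mol yet to fall to the minimum at the product end of the path. The step as drawn comes with a reaction energy of -57.3 kcal/mol at B3LYP-D3(BJ)/def2-SVP in the gas phase, in electronic energy, between the minima at the two ends of the path.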